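`CC/[CH:3]=[CH:4]/[C:8](C)=[CH2:1].[CH2:5]=[CH2:7]>>CC[C@H:3]1[CH:4]=[C:8](C)[CH2:1][CH2:5][CH2:7]1`

`C[C:8](=[CH2:1])/[CH:4]=[CH:3]/Cl.[CH2:5]=[CH2:7]>>C[C:8]1=[CH:4][C@@H:3](Cl)[CH2:7][CH2:5][CH2:1]1`

Taken from left to right as drawn, the one reaction is a Diels-Alder reaction and so is the other.

The single change between the two structures is the group on C3: the ethyl member carries an ethyl group there, the chloro member a chlorine atom. On the left-hand side of each reaction stand two molecules: a chain with the double bonds C1-C8 and C4-C3, linked by the single bond C8-C4, and ethene, with its double bond C5-C7. On the right-hand side stands one molecule, a six-membered ring of C3, C4, C8, C1, C5 and C7. Two bonds are new in it, C1-C5 and C3-C7. No bond is gone outright: C1-C8, C4-C3 and C5-C7 each drop to a single bond, and C8-C4 rises to a double bond. The changed group sits directly on C3, an atom whose bonds change: on the left-hand side C3 is double-bonded to C4, and on the right-hand side it is a ring atom bonded to C4 and C7 by single bonds.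

Only the kind of energy changes; level and medium stay B3LYP-D3(BJ)/def2-SVP and the gas phase; one definition serves both members: right-hand side less left-hand side, taken between the separate, relaxed molecules of the two sides; a difference of 1.0 kcal/mol or less is too close to call; above that, the lower reaction energy is the more negative or less positive one; the four numbers rest on the structures optimised at B3LYP-D3(BJ)/def2-SVP, on which the harmonic frequencies are computed at the same level; the conditions behind a free energy are an ideal gas at 1 atm for each molecule, and 298.15 K; both reactions join two molecules into one; the entropy lost with the free motion of two molecules enters only the free energy, with a plus sign. Taken in electronic energy, the reaction energy is -46.6 kcal/mol in the ethyl member's case and -51.2 kcal/mol in the chloro member's; the chloro member's reaction energy is the lower of the two, by 4.6 kcal/mol. The reaction energies in free energy are -28.8 kcal/mol (the ethyl member) and -33.2 kcal/mol (the chloro member); the chloro member's reaction energy is the lower of the two, by 4.4 kcal/mol. On paper, the chloro member's reaction forwards and the ethyl member's backwards add up to an exchange, whose energy is the chloro member's reaction energy less the ethyl member's. Between electronic energy and free energy the shifts in reaction energy are +17.8 kcal/mol for the ethyl member, +18.0 kcal/mol for the chloro member; that takes the difference from -4.6 kcal/mol to -4.4 kcal/mol: a change of 0.2 kcal/mol. The count for this class covers 3,577 pairs built from 3,821 reactions: the median shift of a reaction energy is 18.9 kcal/mol in size, the median change of a difference 0.4 kcal/mol; eight in ten differences change by 0.8 kcal/mol or less; a lower member can be named in electronic energy in 2,301 pairs: in free energy the same member is lower in 2,071, the other in none, and the call is too close in 230; this pair is part of that count. Looking ahead to the next pair of this class, carry the difference in electronic energy over unchanged; eight times out of ten the difference in free energy lies within 0.8 kcal/mol of that; the lower member stays the lower in 2,071 of 2,301 pairs that can be ranked; for a single reaction energy the median shift is 18.9 kcal/mol, two times the difference's 0.4 kcal/mol or more; the accuracy of the harmonic treatment is not what these counts test. In this pair the difference changes by 0.2 kcal/mol, within the rule's 0.8 kcal/mol; in electronic energy as in free energy, the lower reaction energy belongs to the chloro member.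

How often such an estimate holds was counted on some computed cases of the class; for further cases it may hold less often.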